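Note to self on this step: `C1[C@@H]2c3c([C@@H]4C[C@@]1(C)C[C@@](C2)(N(CC#C)C[C:1]#[CH:4])C4)cccc3.c1cc([N:5]=[N+:3]=[N-:2])ccc1OC>>c1c2c(ccc1)[C@H]1C[C@]3(N(CC#C)C[c:1]4[cH:4][n:2][n:3][n:5]4-c4ccc(cc4)OC)C[C@@](C)(C[C@H]2C3)C1`.

The forecaster thought straight away that no metal would assist this step and that heat alone would have to drive it. The reaction is a cycloaddition of an azide to a terminal alkyne that gives the 1,5-triazole. The forecaster was given the structures, the bonds that change, the method and what was asked, but no number.

Reading the drawing: the substrate holds C1 and C4, and the anisyl azide holds N2, N3 and N5. C1 carries the methylene arm to the amine nitrogen, and C4 is the terminal alkyne carbon with its hydrogen. N5 carries the methoxyphenyl ring, N3 is the middle nitrogen and N2 is the terminal one. C4-N2 and C1-N5 form, and in the product C1, C4, N2, N3 and N5 make up the triazole ring. The second alkyne arm on the amine nitrogen stays untouched.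

The forecaster judged the alkyne to be only weakly polarized by the amine. It reasoned that the methoxy group should help little because neither partner would be strongly activated. It thought the main cost would be bending the azide from linearity and bending the alkyne at both carbons. The forecaster expected the polycyclic amine group to add little direct cost from its place several atoms from the reacting centres. It also expected a mild penalty from the aryl group next to the substituted carbon. The forecaster concluded that the barrier should be that of an unactivated azide and alkyne.

The forecaster reasoned that C4-N2 should be the more advanced bond at the saddle point because neither of its atoms bore a substituent. The forecaster argued that C1-N5 joined two substituted atoms and that repulsion between the aryl ring and the aminomethyl arm should keep that bond longer.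

OrbMol v2 (a neural network potential) yielded energies and coordinates. The potential was trained to match ωB97M-V/def2-TZVPD. A small network trained on related steps at the potential's target DFT level corrected both geometries and energies. Gas-phase electronic energy is meant, counted from the complex of both partners.

The calculation finds a 25.8 kcal/mol barrier. The blind guess of 21.5 kcal/mol for the barrier ended up 4.3 kcal/mol too low. For the whole step there is a -66.5 kcal/mol reaction energy from the first minimum to the last. Only one starting arrangement and conformer of the partners was followed.

Now the bonding. Wiberg bond orders and charges were taken from GFN2-xTB. In the alkyne unit the computation shows a bond order of 2.58 for C4-C1 in the transition state. Across the azide stand a bond order of 1.45 for N5-N3 and a bond order of 2.05 for N3-N2. The new contacts carry a bond order of 0.29 for C4-N2 and a bond order of 0.21 for C1-N5. The substrate has given up electron density at the transition state, and the anisyl azide has taken up electron density at the transition state.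

For scale, take C4-N2 measuring 1.36 Å at the product end of the path and C1-N5 measuring 1.36 Å at the product end of the path. Back to the bonds being made, where the optimised structure shows C4-N2 of length 2.09 Å at the transition state. The forecast of 2.03 Å for C4-N2 was 0.06 Å too short. The partner bond shows a C1-N5 distance of 2.21 Å in the transition state. The guess of 2.23 Å for C1-N5 proved 0.02 Å too long.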